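`COC(=O)O[c:6]1[cH:8][cH:7][c:9]([O:12][CH2:13][CH:5]=[CH2:3])[cH:10][cH:1]1`

I start with the ring. It has six carbons as drawn. C9 carries the ether oxygen O12, and O12 carries the allyl chain: C13, then C5, then C3. C3 is a methylene end, double-bonded to C5. C7 sits next to C9 and carries a hydrogen. C6 stands opposite C9 and carries the carbonate group.

I write the step down: `COC(=O)O[c:6]1[cH:8][cH:7][c:9]([O:12][CH2:13][CH:5]=[CH2:3])[cH:10][cH:1]1>>COC(=O)O[C:6]1=[CH:8][C@H:7]([CH2:3][CH:5]=[CH2:13])[C:9](=[O:12])[CH:10]=[CH:1]1`.

Now I read off the changes. C7-C3 forms. O12-C13 breaks. That is one bond made and one bond lost. C9-O12 rises to a double bond. C13-C5 rises to a double bond. C5-C3 drops to a single bond. C7-C9 drops to a single bond. The ring ends as a cyclohexadienone, and C7 holds both its hydrogen and the allyl chain.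

As drawn, from left to right, this step is a Claisen-type [3,3]-sigmatropic rearrangement of an allyl vinyl or allyl aryl ether, sulfide or amine.

What would a forecaster make of this from the drawing alone? The forecaster reasoned that the barrier would be paid largely by the ring giving up its benzene bonding. It expected the carbonate group on C6 to leave the barrier close to that of the parent allyl phenyl ether. It reasoned that the ring case should lie somewhat above the open-chain case. The forecaster argued that breaking the bond to oxygen would be easier than building a new bond at a ring carbon, so that O12-C13 would change before C7-C3. It expected a central transition state. It also expected a single stage with no intermediate.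

Now I follow the path. Energies are given in electronic energy at B3LYP-D3(BJ)/def2-SVP in the gas phase and a barrier is counted from the minimum at the reactant end of the path, unless something else is named. The bond orders are of Wiberg's kind, in the IAO basis and the charges are IAO charges.

I keep my eyes on C7-C3 and O12-C13. Once 26% of the stretch of the path in which the bonds change lies behind, the electronic energy at B3LYP-D3(BJ)/def2-SVP in the gas phase has come to 25.7 kcal/mol above the minimum at the reactant end of the path; C7-C3 measures 2.46 Å (bond order 0.12), O12-C13 measures 1.81 Å (0.64).

Where does the transition state lie? The transition state lies at 54% of the stretch of the path in which the bonds change. The blind forecast that the transition state would be central holds: judged by how far the bond changes have come at the transition state, 55% on average (under 40% early, over 60% late), the transition state is central; the per cent of the stretch says where it lies on the way, which is another measure.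

How high is the climb? The calculation finds a 39.1 kcal/mol barrier above the minimum at the reactant end of the path, in electronic energy at ωB97M-V/def2-TZVP//B3LYP-D3(BJ)/def2-SVP in the gas phase. It also gives a 33.2 kcal/mol barrier above the minimum at the reactant end of the path, in electronic energy at B3LYP-D3(BJ)/def2-SVP in the gas phase. The blind forecast of 32.0 kcal/mol for the barrier in electronic energy above the minimum at the reactant end of the path at B3LYP-D3(BJ)/def2-SVP in the gas phase came out 1.2 kcal/mol too low, which counts as a hit.

Do the two bonds change together or one after the other? The blind forecast that O12-C13 would change before C7-C3 along the path holds: along the path C7-C3 lags behind O12-C13. O12-C13 has made half of its change by 38% of the stretch of the path in which the bonds change, and C7-C3 has made half of its change by 62% of that stretch.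

How many stages are there? The blind forecast that the path would run in one stage holds: the path runs in one stage.

I return to C7-C3 and O12-C13. Once 77% of the stretch of the path in which the bonds change lies behind, the electronic energy at B3LYP-D3(BJ)/def2-SVP in the gas phase has come to 28.4 kcal/mol above the minimum at the reactant end of the path; C7-C3 measures 1.92 Å (bond order 0.66), O12-C13 measures 2.36 Å (0.10).

One more check. The point at 77% of that stretch is not the path's end: its energy stands 16.8 kcal/mol above the minimum at the product end of the path. The calculation gives an 11.6 kcal/mol reaction energy between the minima at the two ends of the path, in electronic energy at B3LYP-D3(BJ)/def2-SVP in the gas phase.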